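`[CH:8]#[N+:6][CH2-:3].COC[C:1]1=[CH:9]CCC1`

In the smaller reactant, C8 is a terminal carbon with one hydrogen, joined by a triple bond to N6. N6 bears the formal positive charge and is also bonded to C3, a methylene end with the formal negative charge. The other reactant is a five-membered carbon ring with one double bond, C1-C9. C1 carries the methoxymethyl group and C9 carries one hydrogen, while the remaining three ring atoms are methylene groups. The reaction as drawn is `[CH:8]#[N+:6][CH2-:3].COC[C:1]1=[CH:9]CCC1>>COC[C@:1]12CCC[C@H:9]1[CH2:3][N:6]=[CH:8]2`. As drawn, from left to right, this step is a 1,3-dipolar cycloaddition of a nitrile ylide to an alkene. Two bonds form in this step, C8-C1 and C3-C9, while C1-C9 drops to a single bond and N6-C8 drops to a double bond. A new five-membered ring closes through C1, C9, C3, N6 and C8, and it shares C1-C9 with the old ring. C1 now holds four carbon neighbours, one of them in the methoxymethyl group.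

How high is the saddle point above the two separate molecules, where do the products lie, and how far do these numbers differ from level to level? The saddle point and the minima on both sides were optimised at B3LYP-D3(BJ)/def2-SVP, and each other level named here is a single point on those structures. The energies below keep the setting, unless another is named: electronic energy, B3LYP-D3(BJ)/def2-SVP, the gas phase, with a barrier measured from the separated molecules. For the step, the calculation gives a barrier of 5.2 kcal/mol in electronic energy above the separated molecules at B3LYP-D3(BJ)/def2-SVP in the gas phase. The products lie at a reaction energy that comes to -71.2 kcal/mol in electronic energy between the separate, relaxed molecules of the two sides at B3LYP-D3(BJ)/def2-SVP in the gas phase.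

The basis set stays in place for the next level, B3LYP/def2-SVP. This single point yields a barrier of 13.4 kcal/mol in electronic energy above the separated molecules at B3LYP/def2-SVP//B3LYP-D3(BJ)/def2-SVP in the gas phase. For the two sides of the reaction it has a reaction energy that comes to -63.8 kcal/mol in electronic energy between the separate, relaxed molecules of the two sides at B3LYP/def2-SVP//B3LYP-D3(BJ)/def2-SVP in the gas phase. From B3LYP-D3(BJ)/def2-SVP to B3LYP/def2-SVP//B3LYP-D3(BJ)/def2-SVP the barrier, counted from the separated molecules, rises by 8.2 kcal/mol; both barriers are in electronic energy in the gas phase.

Two levels then share one functional and differ in basis set. The first of them, ωB97X-D/6-311+G(d,p), places the step at a barrier of 8.1 kcal/mol in electronic energy above the separated molecules at ωB97X-D/6-311+G(d,p)//B3LYP-D3(BJ)/def2-SVP in the gas phase. Its value for the overall change is a reaction energy that comes to -77.6 kcal/mol in electronic energy between the separate, relaxed molecules of the two sides at ωB97X-D/6-311+G(d,p)//B3LYP-D3(BJ)/def2-SVP in the gas phase. From B3LYP-D3(BJ)/def2-SVP to ωB97X-D/6-311+G(d,p)//B3LYP-D3(BJ)/def2-SVP the barrier, counted from the separated molecules, rises by 2.9 kcal/mol; both barriers are in electronic energy in the gas phase. The second, ωB97X-D/def2-TZVP, places the step at a barrier of 9.8 kcal/mol in electronic energy above the separated molecules at ωB97X-D/def2-TZVP//B3LYP-D3(BJ)/def2-SVP in the gas phase. Its value for the overall change is a reaction energy that comes to -75.0 kcal/mol in electronic energy between the separate, relaxed molecules of the two sides at ωB97X-D/def2-TZVP//B3LYP-D3(BJ)/def2-SVP in the gas phase. From B3LYP-D3(BJ)/def2-SVP to ωB97X-D/def2-TZVP//B3LYP-D3(BJ)/def2-SVP the barrier, counted from the separated molecules, rises by 4.6 kcal/mol; both barriers are in electronic energy in the gas phase.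

The remaining level, ωB97M-V/def2-TZVP, brings another functional with that same triple-zeta basis set. Here the step has a barrier of 8.3 kcal/mol in electronic energy above the separated molecules at ωB97M-V/def2-TZVP//B3LYP-D3(BJ)/def2-SVP in the gas phase. The two sides are separated by a reaction energy that comes to -77.2 kcal/mol in electronic energy between the separate, relaxed molecules of the two sides at ωB97M-V/def2-TZVP//B3LYP-D3(BJ)/def2-SVP in the gas phase. From B3LYP-D3(BJ)/def2-SVP to ωB97M-V/def2-TZVP//B3LYP-D3(BJ)/def2-SVP the barrier, counted from the separated molecules, rises by 3.1 kcal/mol; both barriers are in electronic energy in the gas phase.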